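Bonds to make, by label, in `Cl[C:9]#[N+:4][O-:1].CCN(C)[C:7]#[N:8]>>CCN(C)[c:7]1[o:1][n:4][c:9](Cl)[n:8]1`: C9-N8 and O1-C7. As drawn, from left to right, this step is a 1,3-dipolar cycloaddition of a nitrile oxide to a nitrile. The left molecule is the nitrile oxide: chlorine on C9, C9 triple-bonded to N4, N4 joined to O1, with a formal plus charge on N4 and a formal minus charge on O1. The other reactant is the nitrile, whose carbon C7 carries an amine nitrogen bearing one ethyl and one methyl group; its terminal nitrogen N8 is triple-bonded to C7 and carries nothing else. The product is an oxadiazole, a five-membered ring with the sequence C7, O1, N4, C9, N8, and N8 bonded back to C7. Drawn triple in the reactants, C9-N4 and N8-C7 each stand as ring bonds in the product, and the triples are gone. Both formal charges of the nitrile oxide are absent from the product as drawn. The ring's two substituents are chlorine on C9 and the amine nitrogen on C7. The energies are electronic, in the gas phase; each reaction energy is taken between the separate, relaxed molecules of the two sides; both levels are run on one set of geometries, from B3LYP-D3(BJ)/def2-SVP. For this step the calculation gives a reaction energy of -74.1 kcal/mol at B3LYP-D3(BJ)/def2-SVP and of -68.3 kcal/mol at B3LYP-D3(BJ)/def2-TZVP, a shift of +5.8 kcal/mol. For this class (66 counted steps), the same change of level shifts the reaction energy by +5.7 kcal/mol in the median, by +4.7 kcal/mol to +6.2 kcal/mol in eight of ten; this step, one of those counted, lies inside that span. With a further step of this class in hand, add 5.7 kcal/mol to the value at B3LYP-D3(BJ)/def2-SVP, and the result estimates its reaction energy at B3LYP-D3(BJ)/def2-TZVP, usually to within 1.0 kcal/mol, as far as that span reaches from the median; such a margin covers the move from one level to the other and says nothing of the error left at the second. This step by the rule: -74.1 kcal/mol plus 5.7 kcal/mol comes to -68.4 kcal/mol, where B3LYP-D3(BJ)/def2-TZVP gives -68.3 kcal/mol, a gap of 0.1 kcal/mol, inside the margin.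

How often such an estimate holds was counted on some computed cases of the class; for further cases it may hold less often.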